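Which groups touch the reacting atoms? In the reaction as drawn, `c1cc(/[CH:7]=[CH:5]\[CH2:1][O:2][C:9]#[N:3])ccn1>>c1cc([C@@H:7]([N:3]=[C:9]=[O:2])[CH:5]=[CH2:1])ccn1`, C7 carries the pyridyl ring and is double-bonded to C5, C5 is joined to the methylene carbon C1, and C1 holds O2, which bears the cyano group of C9 and N3.

As drawn, from left to right, this step is a [3,3]-sigmatropic rearrangement of an allylic cyanate or thiocyanate to an isocyanate or isothiocyanate.

What has to change? N3-C7 forms and O2-C1 breaks, C5-C7 drops to a single bond, C1-C5 rises to a double bond, N3-C9 drops from a triple to a double bond, and C9-O2 rises to a double bond. At the transition state the reacting atoms form a ring of six atoms.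

What should such a shift cost, and what should it release? The forecaster reasoned that the cyanate was a high-energy group and that the isocyanate was strongly stabilised by its cumulated double bonds. The pyridyl ring on C7 should stabilise the partial positive or radical character developing there and should lower the barrier somewhat. The forecaster expected the product to give back a little of the energy released, since C7 would be saturated and the ring would lose its conjugation with the alkene. The change from cyanate to isocyanate should still dominate the energy balance. One would expect an easy climb and a strongly downhill reaction.

Any answer needs a convention: unless something else is named, barriers are counted from the reactant at its lowest located minimum and given in electronic energy, in the gas phase, at ωB97M-V/def2-TZVP//B3LYP-D3(BJ)/def2-SVP.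

How high, then, is the saddle point? The calculation gives a barrier that comes to 20.1 kcal/mol in electronic energy above the reactant at its lowest located minimum at ωB97M-V/def2-TZVP//B3LYP-D3(BJ)/def2-SVP in the gas phase. The blind forecast of 22.0 kcal/mol for the barrier in electronic energy above the reactant at its lowest located minimum at ωB97M-V/def2-TZVP//B3LYP-D3(BJ)/def2-SVP in the gas phase lies 1.9 kcal/mol over the calculated value and counts as a hit.

Is bare electronic energy the right quantity to quote? What happens once nuclear motion enters? With zero-point energy comes a barrier that comes to 18.6 kcal/mol in electronic energy with zero-point energy above the reactant at its lowest located minimum at ωB97M-V/def2-TZVP//B3LYP-D3(BJ)/def2-SVP in the gas phase. Enthalpy brings a barrier that comes to 18.3 kcal/mol in enthalpy above the reactant at its lowest located minimum at ωB97M-V/def2-TZVP//B3LYP-D3(BJ)/def2-SVP in the gas phase. The harmonic treatment of free energy yields a barrier that comes to 19.5 kcal/mol in free energy (harmonic, 1 atm) above the reactant at its lowest located minimum at ωB97M-V/def2-TZVP//B3LYP-D3(BJ)/def2-SVP in the gas phase. Handling the low modes separately yields a barrier that comes to 19.1 kcal/mol in free energy (low modes after Grimme, 1 atm) above the reactant at its lowest located minimum at ωB97M-V/def2-TZVP//B3LYP-D3(BJ)/def2-SVP in the gas phase.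

Those two values still rest on a pressure, and a sceptic asks about the reference. For a dissolved species, the standard state is the fixed concentration at which its free energy is quoted. On that reference the harmonic treatment gives a barrier that comes to 19.5 kcal/mol in free energy (harmonic, 1 M) above the reactant at its lowest located minimum at ωB97M-V/def2-TZVP//B3LYP-D3(BJ)/def2-SVP in the gas phase. The low-mode treatment gives a barrier that comes to 19.1 kcal/mol in free energy (low modes after Grimme, 1 M) above the reactant at its lowest located minimum at ωB97M-V/def2-TZVP//B3LYP-D3(BJ)/def2-SVP in the gas phase.

Does the answer depend on the method applied to the same structures? Keeping the structures of the saddle point and of the minima on both sides as B3LYP-D3(BJ)/def2-SVP gave them, the barrier in electronic energy above the reactant at its lowest located minimum in the gas phase is 15.4 kcal/mol at B3LYP-D3(BJ)/def2-SVP, 16.7 kcal/mol at B3LYP/6-31G(d), 22.3 kcal/mol at M06-2X/6-311+G(d,p) and 20.1 kcal/mol at ωB97M-V/def2-TZVP. Each single-point method can then be set beside the geometry's own. Set against B3LYP-D3(BJ)/def2-SVP, B3LYP/6-31G(d)//B3LYP-D3(BJ)/def2-SVP raises the barrier, counted from the reactant at its lowest located minimum, by 1.3 kcal/mol; both barriers are in electronic energy in the gas phase. Set against B3LYP-D3(BJ)/def2-SVP, M06-2X/6-311+G(d,p)//B3LYP-D3(BJ)/def2-SVP raises the barrier, counted from the reactant at its lowest located minimum, by 6.9 kcal/mol; both barriers are in electronic energy in the gas phase.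

What does a surrounding medium do? Two continuum models and two solvents make four cases. To begin, at B3LYP-D3(BJ)/def2-SVP, in electronic energy, a conductor-like polarizable continuum model of acetonitrile in place of the gas phase moves the barrier, counted from the reactant at its lowest located minimum, by 1.0 kcal/mol: the two values count as about the same. Next, at B3LYP-D3(BJ)/def2-SVP, in electronic energy, the SMD (solvation model based on density) continuum model of acetonitrile in place of the gas phase lowers the barrier, counted from the reactant at its lowest located minimum, by 1.2 kcal/mol. With the other solvent, at B3LYP-D3(BJ)/def2-SVP, in electronic energy, a conductor-like polarizable continuum model of toluene in place of the gas phase moves the barrier, counted from the reactant at its lowest located minimum, by 0.5 kcal/mol: the two values count as about the same. Finally, at B3LYP-D3(BJ)/def2-SVP, in electronic energy, the SMD (solvation model based on density) continuum model of toluene in place of the gas phase moves the barrier, counted from the reactant at its lowest located minimum, by 0.7 kcal/mol: the two values count as about the same.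

Where does the step lead? The path ends with a -25.0 kcal/mol reaction energy in electronic energy between the minima at the two ends of the path at ωB97M-V/def2-TZVP//B3LYP-D3(BJ)/def2-SVP in the gas phase. Its ends also show a -27.7 kcal/mol reaction energy in electronic energy between the minima at the two ends of the path at B3LYP-D3(BJ)/def2-SVP in the gas phase. The reaction overall has a -25.4 kcal/mol reaction energy in electronic energy between the reactant and the product, each at its lowest located minimum at ωB97M-V/def2-TZVP//B3LYP-D3(BJ)/def2-SVP in the gas phase. The blind forecast of -26.0 kcal/mol for the reaction energy in electronic energy between the reactant and the product, each at its lowest located minimum at ωB97M-V/def2-TZVP//B3LYP-D3(BJ)/def2-SVP in the gas phase lies 0.6 kcal/mol under the calculated value and counts as a hit.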